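Question: how do the bonds reorganise when `CC[C:9](C)=[N+:4]=[N-:1]` adds to `[CH2:5]=[CH:7]C` to give `CC[C@]1(C)N=NC[C@H]1C`, and what does the step cost?

The bonds change within a ring of five atoms: C9, N4, N1, C5 and C7. To name the reactants, partner A is `CC[C:9](C)=[N+:4]=[N-:1]`, which bears N1, N4 and C9, and partner B is `[CH2:5]=[CH:7]C`, which bears C5 and C7. Reading the drawn structures, C9-C7 forms and N1-C5 forms, so the open chain of three atoms in partner A is joined at both ends to the two alkene carbons. C9-N4 drops to a single bond, and C7-C5 drops to a single bond as well. C9 carries an ethyl and a methyl group, C7 carries a methyl group, and C5 is a plain methylene end. The two new bonds are therefore unlike: one joins two substituted carbons, the other joins a terminal nitrogen to an unsubstituted carbon.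

Do the two bonds close in one event, and which has come further at the saddle point? The optimised saddle point has lengths of 2.29 Å for C9-C7 and 2.24 Å for N1-C5 at the transition state. For what comes next, by bond order is meant the Wiberg bond order in the IAO basis, by charge the IAO charge, at B3LYP-D3(BJ)/def2-SVP. In these terms, the bond order of C9-C7 at the transition state, 0.34, and that of N1-C5, 0.32, are about the same. Traced from one end to the other, along the path C9-C7 and N1-C5 change together, and the path runs in one stage.

Where between the two sides does the saddle point lie? By the same measure, the two forming bonds have made 34% of their change in bond order on average at the transition state, and the transition state is early.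

Which partner gives electrons? Both directions of orbital overlap are open, because the gap from the HOMO of partner A to the LUMO of partner B at B3LYP-D3(BJ)/def2-SVP, 5.8 eV, and the gap from the HOMO of partner B to the LUMO of partner A at B3LYP-D3(BJ)/def2-SVP, 6.0 eV, are about the same. The computed charges show that partner A has given up 0.08 e of charge at the transition state.

How high is the climb, and where does the step end? For the energies, the level is B3LYP-D3(BJ)/def2-TZVP//B3LYP-D3(BJ)/def2-SVP in the gas phase and the energies are given in electronic energy, unless something else is named; a barrier is counted from the separated molecules. The calculation finds a barrier in electronic energy above the separated molecules at B3LYP-D3(BJ)/def2-TZVP//B3LYP-D3(BJ)/def2-SVP in the gas phase that comes to 13.6 kcal/mol. The ring closure ends with a -30.4 kcal/mol reaction energy in electronic energy between the separate, relaxed molecules of the two sides at B3LYP-D3(BJ)/def2-TZVP//B3LYP-D3(BJ)/def2-SVP in the gas phase. On the same geometries the more reliable ωB97M-V/def2-TZVP gives this step a reaction energy of -41.5 kcal/mol.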